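Let us put the step on the board: `CC(=O)[C:9](C)=[N+:3]=[N-:4].FC(F)[C:8]#[CH:6]>>CC(=O)[C@:9]1(C)[N:3]=[N:4][C:8](C(F)F)=[CH:6]1`. On the left, C9 carries a methyl group and an acetyl group and is joined to N3, with N4 at the end of the diazo unit. In the alkyne, C8 carries the difluoromethyl group and C6 carries a hydrogen. On the right, C9 still holds its methyl and acetyl groups, and C9, N3, N4, C8 and C6 stand in a ring of five atoms. The step drawn here, read from left to right, is a 1,3-dipolar cycloaddition of a diazo compound to an alkyne. Two new bonds are drawn: C9-C6 forms, and N4-C8 forms. C9-N3 drops to a single bond. C6-C8, a triple bond on the left, is a double bond on the right.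

The saddle point and the minima on both sides are optimised at B3LYP-D3(BJ)/def2-SVP in the gas phase, and every other level on our board is a single point on those geometries. The optimised saddle point has the reacting atoms in a ring of five atoms, and the carbonyl group on C9 is s-trans, its oxygen on the side of its bond to C9 away from the double bond C9-N3. How high does this saddle point stand above the separated molecules at the level of its own optimisation? What does each of the other levels give for it? And how far does each of those barriers stand from the first one?

What follows is electronic energy at B3LYP-D3(BJ)/def2-SVP in the gas phase wherever nothing else is named, with each barrier counted from the separated molecules. For our saddle point the calculation finds a 10.1 kcal/mol barrier at B3LYP-D3(BJ)/def2-SVP in the gas phase, in electronic energy, above the separated molecules. We take the other levels in the order their names suggest. The first single point gives a 16.1 kcal/mol barrier at B3LYP/6-31G(d)//B3LYP-D3(BJ)/def2-SVP in the gas phase, in electronic energy, above the separated molecules. The second puts the step at a 13.1 kcal/mol barrier at B3LYP-D3(BJ)/def2-TZVP//B3LYP-D3(BJ)/def2-SVP in the gas phase, in electronic energy, above the separated molecules. Third on the board comes an 11.5 kcal/mol barrier at M06-2X/6-31G(d)//B3LYP-D3(BJ)/def2-SVP in the gas phase, in electronic energy, above the separated molecules. The fourth single point yields a 12.6 kcal/mol barrier at M06-2X/6-311+G(d,p)//B3LYP-D3(BJ)/def2-SVP in the gas phase, in electronic energy, above the separated molecules. The fifth gives the step a 14.9 kcal/mol barrier at M06-2X/def2-TZVP//B3LYP-D3(BJ)/def2-SVP in the gas phase, in electronic energy, above the separated molecules.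

Now the other end of the path: where does the product lie against the two separate reactants? For the optimised minima the calculation has a -49.8 kcal/mol reaction energy at B3LYP-D3(BJ)/def2-SVP in the gas phase, in electronic energy, between the separate, relaxed molecules of the two sides. The single points, in the same order, open with a -45.4 kcal/mol reaction energy at B3LYP/6-31G(d)//B3LYP-D3(BJ)/def2-SVP in the gas phase, in electronic energy, between the separate, relaxed molecules of the two sides. Then comes a -43.5 kcal/mol reaction energy at B3LYP-D3(BJ)/def2-TZVP//B3LYP-D3(BJ)/def2-SVP in the gas phase, in electronic energy, between the separate, relaxed molecules of the two sides. Next on the board stands a -55.3 kcal/mol reaction energy at M06-2X/6-31G(d)//B3LYP-D3(BJ)/def2-SVP in the gas phase, in electronic energy, between the separate, relaxed molecules of the two sides. The fourth entry is a -50.8 kcal/mol reaction energy at M06-2X/6-311+G(d,p)//B3LYP-D3(BJ)/def2-SVP in the gas phase, in electronic energy, between the separate, relaxed molecules of the two sides. The fifth is a -47.6 kcal/mol reaction energy at M06-2X/def2-TZVP//B3LYP-D3(BJ)/def2-SVP in the gas phase, in electronic energy, between the separate, relaxed molecules of the two sides.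

We return to the barrier and set each single point against the level of the optimisation, in the same order of levels. From B3LYP-D3(BJ)/def2-SVP to B3LYP/6-31G(d)//B3LYP-D3(BJ)/def2-SVP the barrier, counted from the separated molecules, rises by 6.0 kcal/mol; both barriers are in electronic energy in the gas phase. Next, from B3LYP-D3(BJ)/def2-SVP to B3LYP-D3(BJ)/def2-TZVP//B3LYP-D3(BJ)/def2-SVP the barrier, counted from the separated molecules, rises by 3.0 kcal/mol; both barriers are in electronic energy in the gas phase. For the third single point, from B3LYP-D3(BJ)/def2-SVP to M06-2X/6-31G(d)//B3LYP-D3(BJ)/def2-SVP the barrier, counted from the separated molecules, rises by 1.4 kcal/mol; both barriers are in electronic energy in the gas phase. Then, from B3LYP-D3(BJ)/def2-SVP to M06-2X/6-311+G(d,p)//B3LYP-D3(BJ)/def2-SVP the barrier, counted from the separated molecules, rises by 2.5 kcal/mol; both barriers are in electronic energy in the gas phase. Finally, from B3LYP-D3(BJ)/def2-SVP to M06-2X/def2-TZVP//B3LYP-D3(BJ)/def2-SVP the barrier, counted from the separated molecules, rises by 4.8 kcal/mol; both barriers are in electronic energy in the gas phase.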